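Start from the drawing: `CS[C:6](=[S:3])[O:4][c:5]1ccccc1C(C)=O>>CS[C:6]([S:3][c:5]1ccccc1C(C)=O)=[O:4]`. On the left, O4 links two carbons. One is C5, a carbon of a benzene ring whose neighbouring ring position carries an acetyl group. The other is C6, which also bears a methylthio group and is doubly bonded to S3. The way from S3 to C5 runs through C6 and O4.

As drawn, from left to right, this step is a 1,3 shift of an aryl group from oxygen to sulfur in O-aryl thiono compounds.

What has to change? C5-S3 forms and C5-O4 breaks. At C6, O4-C6 rises to a double bond and C6-S3 drops to a single bond. The methylthio group, the acetyl group and the rest of the ring stay as drawn on both sides.

How does the path get there, and how long are the two bonds at C5 at the saddle point? The path runs in one stage. The saddle point has C5-S3 at 2.24 Å and C5-O4 at 1.82 Å at the transition state. The ends of the path supply the yardstick, with C5-O4 at 1.38 Å at the reactant end of the path and C5-S3 at 1.79 Å at the product end of the path.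

How far has each bond come? By bond order is meant the Wiberg bond order in the IAO basis, by charge the IAO charge, at B3LYP-D3(BJ)/def2-SVP. In these terms the saddle point has a C5-S3 bond order of 0.58 at the transition state and a C5-O4 bond order of 0.47. C5-S3 stands at 56% of its change in bond order, and C5-O4 stands at 52% of its change in bond order. Where between reactant and product does that place it? This is a central transition state.

And the two bonds at C6? There the saddle point has an O4-C6 bond order of 1.41 at the transition state and a C6-S3 bond order of 1.31.

What does the charge do on the two atoms that exchange C5? The calculation places -0.17 e on S3 at the reactant end of the path and 0.01 e on S3 at the transition state. On the other atom the count is -0.28 e on O4 at the reactant end of the path and -0.35 e on O4 at the transition state.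

How high is the climb to the saddle point? Unless something else is named, an energy here is an electronic energy at ωB97M-V/def2-TZVP on geometries from B3LYP-D3(BJ)/def2-SVP in the gas phase and a barrier is counted from the minimum at the reactant end of the path. The calculation gives a 39.4 kcal/mol barrier above the minimum at the reactant end of the path, in electronic energy at ωB97M-V/def2-TZVP//B3LYP-D3(BJ)/def2-SVP in the gas phase.

Does a surrounding continuum move that height? Going from the gas phase to the SMD (solvation model based on density) continuum model of acetonitrile at B3LYP-D3(BJ)/def2-SVP, in electronic energy, moves the barrier, counted from the reactant at its lowest located minimum, by 0.6 kcal/mol: the two values count as about the same.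

And where does the step end? It ends at a reaction energy of -11.3 kcal/mol between the minima at the two ends of the path, in electronic energy at ωB97M-V/def2-TZVP//B3LYP-D3(BJ)/def2-SVP in the gas phase.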